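Look at what is drawn: `C/[C:4]([CH3:7])=[C:9](\F)[CH:6]=[O:2]>>C[C:4](=[CH2:7])/[C:9](F)=[CH:6]\[OH:2]`. H7 sits on C7, a methyl carbon bonded to C4, and C4 carries a second methyl group. C4 is double-bonded to C9, which bears the fluorine. C9 is bonded to C6, the carbon of the aldehyde group, and O2 closes the chain. Which bonds must change? H7-C7 breaks and H7-O2 forms. In the same step, C7-C4 rises to a double bond and C9-C6 rises to a double bond. C4-C9 drops to a single bond and C6-O2 drops to a single bond. As drawn, from left to right, this step is a [1,5] sigmatropic shift of hydrogen from a methyl group, cis to the carbonyl group, to the oxygen of an enone or enal, giving a dienol.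

What would you expect from the drawing alone? The forecaster reasoned that the shift would demand considerable distortion. It thought that the methyl group would have to rotate a hydrogen toward oxygen. The forecaster mistook the carbon-hydrogen bond at C7 for an unactivated one, though it is allylic. The forecaster argued that oxygen as the receiving end would help. The forecaster judged the fluorine on C9 a mild influence and the second methyl group a spectator. And the end of the step? The forecaster reasoned that trading a carbon-oxygen double bond and a carbon-hydrogen bond for a carbon-carbon double bond and an oxygen-hydrogen bond would be uphill. The forecaster expected the enol form to lie above the carbonyl form even with the conjugated diene in place.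

Now fix your convention: energies are given in electronic energy at ωB97M-V/def2-TZVP//B3LYP-D3(BJ)/def2-SVP in the gas phase and a barrier is counted from the reactant at its lowest located minimum, unless something else is named. How high is the climb, then? The saddle point stands at a 33.3 kcal/mol barrier in electronic energy above the reactant at its lowest located minimum at ωB97M-V/def2-TZVP//B3LYP-D3(BJ)/def2-SVP in the gas phase. The blind forecast of 36.0 kcal/mol for the barrier in electronic energy above the reactant at its lowest located minimum at ωB97M-V/def2-TZVP//B3LYP-D3(BJ)/def2-SVP in the gas phase came out 2.7 kcal/mol too high.

What happens when you leave the bare electronic energy? With zero-point energy you reach a 30.7 kcal/mol barrier in electronic energy with zero-point energy above the reactant at its lowest located minimum at ωB97M-V/def2-TZVP//B3LYP-D3(BJ)/def2-SVP in the gas phase. Enthalpy comes next, with a 29.9 kcal/mol barrier in enthalpy above the reactant at its lowest located minimum at ωB97M-V/def2-TZVP//B3LYP-D3(BJ)/def2-SVP in the gas phase. Free energy brings a 31.5 kcal/mol barrier in free energy (harmonic, 1 atm) above the reactant at its lowest located minimum at ωB97M-V/def2-TZVP//B3LYP-D3(BJ)/def2-SVP in the gas phase. The treatment of low modes after Grimme places each vibration's entropy between that of a harmonic oscillator and that of a free rotor, the closer to the rotor the softer the vibration, while zero-point energy and enthalpy stay harmonic. That treatment gives a 31.5 kcal/mol barrier in free energy (low modes after Grimme, 1 atm) above the reactant at its lowest located minimum at ωB97M-V/def2-TZVP//B3LYP-D3(BJ)/def2-SVP in the gas phase. Change the standard state and you read a 31.5 kcal/mol barrier in free energy (harmonic, 1 M) above the reactant at its lowest located minimum at ωB97M-V/def2-TZVP//B3LYP-D3(BJ)/def2-SVP in the gas phase. The low-mode treatment at that standard state gives a 31.5 kcal/mol barrier in free energy (low modes after Grimme, 1 M) above the reactant at its lowest located minimum at ωB97M-V/def2-TZVP//B3LYP-D3(BJ)/def2-SVP in the gas phase.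

Keep the geometries and change the method: what do you see? The barrier in electronic energy above the reactant at its lowest located minimum in the gas phase, always with the saddle point and the minima on both sides as optimised at B3LYP-D3(BJ)/def2-SVP, comes to 31.0 kcal/mol at B3LYP-D3(BJ)/def2-SVP, 33.8 kcal/mol at ωB97X-D/6-311+G(d,p), 33.1 kcal/mol at ωB97X-D/def2-SVP and 33.3 kcal/mol at ωB97M-V/def2-TZVP. Set against B3LYP-D3(BJ)/def2-SVP, ωB97X-D/6-311+G(d,p)//B3LYP-D3(BJ)/def2-SVP raises the barrier, counted from the reactant at its lowest located minimum, by 2.8 kcal/mol; both barriers are in electronic energy in the gas phase. Set against B3LYP-D3(BJ)/def2-SVP, ωB97X-D/def2-SVP//B3LYP-D3(BJ)/def2-SVP raises the barrier, counted from the reactant at its lowest located minimum, by 2.1 kcal/mol; both barriers are in electronic energy in the gas phase.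

And a continuum around the molecule? The barrier, counted from the reactant at its lowest located minimum, moves by 0.6 kcal/mol on the way from the gas phase into a conductor-like polarizable continuum model of acetonitrile, at B3LYP-D3(BJ)/def2-SVP, in electronic energy: the two values count as about the same. Next, the barrier, counted from the reactant at its lowest located minimum, moves by 0.5 kcal/mol on the way from the gas phase into the SMD (solvation model based on density) continuum model of acetonitrile, at B3LYP-D3(BJ)/def2-SVP, in electronic energy: the two values count as about the same. Then, the barrier, counted from the reactant at its lowest located minimum, moves by 0.3 kcal/mol on the way from the gas phase into a conductor-like polarizable continuum model of toluene, at B3LYP-D3(BJ)/def2-SVP, in electronic energy: the two values count as about the same. In turn, the barrier, counted from the reactant at its lowest located minimum, moves by 0.3 kcal/mol on the way from the gas phase into the SMD (solvation model based on density) continuum model of toluene, at B3LYP-D3(BJ)/def2-SVP, in electronic energy: the two values count as about the same.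

Where does the step lead? The path ends with a reaction energy of 12.5 kcal/mol in electronic energy between the minima at the two ends of the path at ωB97M-V/def2-TZVP//B3LYP-D3(BJ)/def2-SVP in the gas phase. The calculation also gives a reaction energy of 13.9 kcal/mol in electronic energy between the minima at the two ends of the path at B3LYP-D3(BJ)/def2-SVP in the gas phase. The separate species show a reaction energy of 12.8 kcal/mol in electronic energy between the reactant and the product, each at its lowest located minimum at ωB97M-V/def2-TZVP//B3LYP-D3(BJ)/def2-SVP in the gas phase. The blind forecast of 9.0 kcal/mol for the reaction energy in electronic energy between the reactant and the product, each at its lowest located minimum at ωB97M-V/def2-TZVP//B3LYP-D3(BJ)/def2-SVP in the gas phase came out 3.8 kcal/mol too low.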